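`Br[C:2]#[N+:8][O-:7].CCS(=O)(=O)[C:5]#[N:4]`

A bromine atom sits on C2 of one molecule and an ethylsulfonyl group on C5 of the other, as the drawing shows: `Br[C:2]#[N+:8][O-:7].CCS(=O)(=O)[C:5]#[N:4]>>CCS(=O)(=O)[c:5]1[o:7][n:8][c:2](Br)[n:4]1`. As drawn, from left to right, this step is a 1,3-dipolar cycloaddition of a nitrile oxide to a cyano group. The nitrile oxide `[O-:7][N+:8]#[C:2]Br` is a chain of C2, N8 and O7, with C2-N8 drawn as a triple bond, the formal positive charge on N8 and the formal negative charge on O7. In `CCS(=O)(=O)[C:5]#[N:4]`, the sulfur atom bears an ethyl group and two doubly bonded oxygen atoms, and it is bonded directly to C5 of the C5-N4 triple bond; N4 is the terminal atom and carries no substituent. Two new bonds are drawn: C2-N4 forms between the carbon of the nitrile oxide and the cyano nitrogen, and O7-C5 forms between the oxide oxygen and the cyano carbon. The product `CCS(=O)(=O)[c:5]1[n:4][c:2](Br)[n:8][o:7]1` is a five-membered ring of C5, O7, N8, C2 and N4, drawn with no formal charge. In its Kekulé drawing, C2-N8 and N4-C5 are double bonds, and N4 stands between the two substituted carbons.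

The barriers told here are electronic energies, all at B3LYP-D3(BJ)/def2-SVP; every structure stays as optimised in the gas phase; a solvent model changes the energy alone; barriers are heights above the separated molecules. This step has a barrier of 4.2 kcal/mol in the gas phase and one of 7.9 kcal/mol in a conductor-like polarizable continuum model of acetonitrile, and the shift is +3.7 kcal/mol. Taking the 66 counted steps of the class together, the shift of the barrier has +3.7 kcal/mol as its median and +2.7 kcal/mol to +5.1 kcal/mol as the span of eight in ten; this step belongs to those counted and lies within that span. If a further step of this class is in question, add 3.7 kcal/mol to the value in the gas phase, and the result estimates that step's barrier in the conductor-like model of acetonitrile, in most cases within 1.4 kcal/mol, the span's greatest distance from the median; the margin is as wide as the shift scatters in the class and says nothing of a model's accuracy. For the step at hand, 4.2 kcal/mol plus 3.7 kcal/mol gives 7.9 kcal/mol, the very value computed in the conductor-like model of acetonitrile, to the tenth; the barrier in the gas phase, left as it is, lies 3.7 kcal/mol from the value computed in the conductor-like model of acetonitrile.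

How often such an estimate holds was counted on some computed cases of the class; for further cases it may hold less often.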